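I start with what is drawn. One reactant is `[O-:8][N+:5]#[C:9]c1cccc(Cl)c1`, with the 3-chlorophenyl group on C9. The other member swaps that group for hydrogen and starts from `[CH:9]#[N+:5][O-:8]`. Both meet `[CH2:4]=[C:3](C)C`, where C3 bears two methyl groups and C4 is a methylene end. Two bonds must form, C9-C3 and O8-C4. C3-C4 drops to a single bond, C9-N5 drops to a double bond, and a ring of five atoms closes. I note the place of the change: it stands directly on C9, an atom that gains a bond. Nothing else differs between the two members.

The blind forecaster reasoned that an aryl ring on C9 would steady the dipole by conjugation. The forecaster reasoned that this overlap would fade as the dipole bent at the transition state. It thought that hydrogen on C9 would offer no such help. The forecaster argued that the ring would also meet the two methyl groups on C3, a worse encounter than a single hydrogen would have. It judged the chlorine a small correction that would leave the ordering alone. The forecaster expected the hydrogen member to have the lower barrier, and it guessed a definite gap from those effects.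

For the energies, barriers are counted from the separated molecules; unless something else is named they are given in electronic energy, in the gas phase, at ωB97M-V/def2-TZVP//B3LYP-D3(BJ)/def2-SVP. The blind forecast that the hydrogen member would have the lower barrier does not hold: the barrier in electronic energy above the separated molecules at ωB97M-V/def2-TZVP//B3LYP-D3(BJ)/def2-SVP in the gas phase for the hydrogen member, 18.6 kcal/mol, is higher than that for the 3-chlorophenyl member, 17.2 kcal/mol. As to the size of the gap, the blind forecast of 4.0 kcal/mol for the gap by which the hydrogen member would lie below the other, both barriers taken in electronic energy above the separated molecules at ωB97M-V/def2-TZVP//B3LYP-D3(BJ)/def2-SVP in the gas phase, came out 5.4 kcal/mol too large. I write the difference down once, from the calculation: the barrier in electronic energy above the separated molecules at ωB97M-V/def2-TZVP//B3LYP-D3(BJ)/def2-SVP in the gas phase of the 3-chlorophenyl member lies 1.4 kcal/mol below that of the hydrogen member.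

Now I go to the two transition states, one bond at a time. The group stands on C9. The next bond to ask about is C9-C3. C9-C3 at the transition state of the hydrogen member, 2.19 Å, is shorter than that bond at the transition state of the 3-chlorophenyl member, 2.23 Å. I commit to that and move to the oxygen end of the dipole. O8-C4 at the transition state of the 3-chlorophenyl member, 2.23 Å, is shorter than that bond at the transition state of the hydrogen member, 2.36 Å.

I need a measure next: the bond orders are of Wiberg's kind, in the IAO basis, at B3LYP-D3(BJ)/def2-SVP. How far have the two forming bonds come? The mean share of their change in bond order that the two forming bonds have made at the transition state of the hydrogen member, 28%, and that at the transition state of the 3-chlorophenyl member, 30%, are about the same. How evenly do they change? The synchronicity at the transition state of the 3-chlorophenyl member, 0.97, is larger than that at the transition state of the hydrogen member, 0.88. Where do the saddle points stand on the path? The transition state is early in both members.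

Now the end of the step. The rings are `CC1(C)CON=C1c1cccc(Cl)c1` and `CC1(C)C=NOC1`. The reaction energy in electronic energy between the separate, relaxed molecules of the two sides at ωB97M-V/def2-TZVP//B3LYP-D3(BJ)/def2-SVP in the gas phase for the hydrogen member, -46.2 kcal/mol, and that for the 3-chlorophenyl member, -46.6 kcal/mol, are about the same. One more pair of barriers is left to set side by side: the barrier in electronic energy above the separated molecules at B3LYP-D3(BJ)/def2-SVP in the gas phase for the hydrogen member, 14.1 kcal/mol, and that for the 3-chlorophenyl member, 13.2 kcal/mol, are about the same.

I have one question left. Does the barrier go along with the O8-C4 distance at the transition state?

In this pair the lower barrier in electronic energy above the separated molecules at ωB97M-V/def2-TZVP//B3LYP-D3(BJ)/def2-SVP in the gas phase goes with the shorter O8-C4 distance at the transition state.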